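Question: which bonds change in `C[C:9]1=[C:1](c2ccccc2)[C@@H:6]2CC[C@H:8]1[C:5]2=[O:7]>>C[C:9]1=[CH:8]CC[CH:6]=[C:1]1c1ccccc1.[C-:5]#[O+:7]`, between which labelled atoms, and what is attached at those atoms as drawn?

As drawn, from left to right, this step is a cheletropic loss of carbon monoxide from a cyclic ketone to a diene.

The ketone `C[C:9]1=[C:1](c2ccccc2)[C@@H:6]2CC[C@H:8]1[C:5]2=[O:7]` carries a methyl group on C9 and a phenyl group on C1, and these two carbons are joined by the C1-C9 double bond. C6 stands next to C1, and C8 stands next to C9. Each of these two bridgehead carbons bears one hydrogen and a methylene group, and the two methylene groups are bonded to each other. The carbonyl carbon C5 spans C6 and C8 as a one-atom bridge, and O7 is its carbonyl oxygen. The reactant is bicyclic: its carbocycle is six-membered, and the carbonyl group forms a bridge across that ring.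

The product side holds two molecules. One is the diene `C[C:9]1=[CH:8]CC[CH:6]=[C:1]1c1ccccc1`, a cyclohexadiene with two conjugated ring double bonds. The other is carbon monoxide, `[C-:5]#[O+:7]`. Two bonds break, C6-C5 and C8-C5, and these are the two links between C5 and the ring. C6-C1 rises to a double bond. C9-C8 rises to a double bond. C1-C9 drops to a single bond. C5-O7 is a double bond in the ketone and is drawn as a triple bond in the product, with a formal negative charge on C5 and a formal positive charge on O7.

The level is B3LYP-D3(BJ)/def2-SVP in the gas phase, for geometries and harmonic frequencies too; throughout this class one molecule becomes two; for both reaction energies the reactant side's energy is taken off the product side's: a difference between the separate, relaxed molecules of the two sides; free energies are for ideal gases at 298.15 K, each species at 1 atm. A correction of -15.1 kcal/mol leads from this step's reaction energy of 14.2 kcal/mol in electronic energy to -0.9 kcal/mol in free energy. -12.4 kcal/mol is the entropy term by itself: splitting one molecule into two trades vibration for translation and rotation; the remaining -2.7 kcal/mol of the correction comes from zero-point energy and thermal enthalpy. Across all classes, over 8,144 computed steps in which one molecule becomes two (none larger than 24 non-hydrogen atoms), the median of the corrections is -15.1 kcal/mol and four in five fall between -17.1 kcal/mol and -13.3 kcal/mol; for a step whose class is not counted, that gives: electronic reaction energy less 15.1 kcal/mol, margin 2.0 kcal/mol. The margin is too narrow for some kinds of splitting, though, which take off about 18 kcal/mol. In this one class 454 steps are counted: median correction -14.8 kcal/mol, four fifths of them between -15.3 kcal/mol and -14.1 kcal/mol; this step's own correction lies inside that range. To estimate the reaction energy in free energy of a further step of this class, take 14.8 kcal/mol off its electronic reaction energy and allow 0.7 kcal/mol, as far as that range reaches from the median; such a margin covers the correction alone and says nothing of how accurate either reaction energy is. On this step the rule by the count of molecules gives -0.9 kcal/mol, which is the computed value to the tenth. The class's rule yields 14.2 kcal/mol less 14.8 kcal/mol, that is -0.6 kcal/mol, and leaves 0.3 kcal/mol to the computed -0.9 kcal/mol: inside the class's margin of 0.7 kcal/mol; of the two the rule by the count of molecules lands nearer.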